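Both paths start from the same pair of molecules, `CCC[C:9]#[N+:8][S-:2]` and `c1csc([CH:1]=[CH2:3])n1`. The propyl chain of the one molecule ends at C9, C9 is bound to N8, and N8 is bound to S2, with a formal positive charge on N8 and a formal negative charge on S2. In the partner, a vinyl group hangs on a thiazole ring: C1 carries that ring and one hydrogen, and C3 is the methylene end. Whatever the path, the product is a five-membered ring. Whatever the path, C9-N8 drops to a double bond and C1-C3 drops to a single bond. Two new bonds form, one at C9 and one at S2.

What has to be known, then, is which end of the vinyl group goes to which atom. One way is the path named substituted carbon at sulfur: `CCC[C:9]#[N+:8][S-:2].c1csc([CH:1]=[CH2:3])n1>>CCC[C:9]1=[N:8][S:2][C@@H:1](c2nccs2)[CH2:3]1`. Here C9-C3 forms and S2-C1 forms, and the product is `CCCC1=NS[C@@H](c2nccs2)C1`, with the thiazole-bearing carbon bound to sulfur. The other way is the path named substituted carbon at carbon: `CCC[C:9]#[N+:8][S-:2].c1csc([CH:1]=[CH2:3])n1>>CCC[C:9]1=[N:8][S:2][CH2:3][C@@H:1]1c1nccs1`. Here C9-C1 forms and S2-C3 forms, and the product is `CCC[C:9]1=[N:8][S:2][CH2:3][C@@H:1]1c1nccs1`, with the thiazole-bearing carbon bound to C9 and the methylene bound to sulfur.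

The drawn structures settle nothing beyond this. What do the two new bonds look like at each transition state? How high is each barrier, counted from the same separated molecules? Do the two products differ in energy as well?

Take the substituted carbon at sulfur path and ask for distances. The optimised structure has lengths of 2.19 Å for C9-C3 and 2.88 Å for S2-C1 at the transition state of the substituted carbon at sulfur path. Is a length enough? A sulfur-carbon contact and a carbon-carbon contact are different kinds of bond. A second measure is called for, and in what comes next the bond orders are of Wiberg's kind, in the IAO basis, at B3LYP-D3(BJ)/def2-SVP. With that measure in hand, C9-C3 stands at 31% of its change in bond order at the transition state of the substituted carbon at sulfur path, and S2-C1 stands at 21% of its change in bond order.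

The same two questions go to the substituted carbon at carbon path. Its optimised structure has lengths of 2.27 Å for C9-C1 and 2.55 Å for S2-C3 at the transition state of the substituted carbon at carbon path. C9-C1 stands at 28% of its change in bond order, and S2-C3 stands at 35% of its change in bond order. Where do these structures stand along the two paths? The transition state is early in both paths.

Geometry gives no height, and a height needs a stated convention: the level is ωB97M-V/def2-TZVP//B3LYP-D3(BJ)/def2-SVP in the gas phase and the energies are given in electronic energy, unless something else is named; a barrier is counted from the separated molecules. What, on that footing, is the height of each barrier? From the substituted carbon at carbon path to the substituted carbon at sulfur path the barrier in electronic energy above the separated molecules at ωB97M-V/def2-TZVP//B3LYP-D3(BJ)/def2-SVP in the gas phase goes up by 4.6 kcal/mol, from 3.2 kcal/mol to 7.8 kcal/mol. What do the computed barriers say of the two paths? The substituted carbon at carbon path is favoured over the substituted carbon at sulfur path, of the paths computed.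

A sceptic still asks about the products. Do the energies of the two rings tell the paths apart? The reaction energy in electronic energy between the separate, relaxed molecules of the two sides at ωB97M-V/def2-TZVP//B3LYP-D3(BJ)/def2-SVP in the gas phase on the substituted carbon at carbon path, -49.2 kcal/mol, and that on the substituted carbon at sulfur path, -48.9 kcal/mol, are about the same. The last check is the comparison of barriers at the level that gave the geometries. The barrier in electronic energy above the separated molecules at B3LYP-D3(BJ)/def2-SVP in the gas phase on the substituted carbon at sulfur path, 1.4 kcal/mol, is higher than that on the substituted carbon at carbon path, -1.7 kcal/mol.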